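On one set of geometries, how far does the barrier of the step `Fc1ccc([NH2+:1][BH3-:8])cc1.C1CC1[CH:5]=[O:7]>>Fc1ccc([NH:1][BH2:8])cc1.C1CC1[CH2:5][OH:7]` differ from level to level of theory?

The bonds to be made are H1-O7 and H8-C5; the bonds to be broken are H1-N1 and B8-H8. H1 leaves N1 and ends on O7, while H8 leaves B8 and ends on C5. Both hydrogens arrive at the two atoms of the carbonyl group, and C5-O7 drops to a single bond. As drawn, from left to right, this step is a transfer of two hydrogens from an amine borane to a carbonyl group.

On the left, N1 carries a formal plus charge and B8 a formal minus charge. N1 also bears a benzene ring with fluorine para to it, and C5 bears a three-membered ring. On the right, both formal charges are gone as drawn: N1 keeps one hydrogen and its benzene ring, B8 keeps two hydrogens, and C5 and O7 have each taken up one hydrogen. The bonds of the two rings stay as they are drawn.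

The saddle point and the minima on both sides were optimised at B3LYP-D3(BJ)/def2-SVP in the gas phase. Two other levels, M06-2X/def2-TZVP and ωB97X-D/def2-TZVP, are single points on those geometries. Three things are open. How far does each of these two levels shift the barrier from the value at the geometry's own level? How high is the barrier at each of the three? What reaction energy does each of them give?

The level is B3LYP-D3(BJ)/def2-SVP in the gas phase, the energies are given in electronic energy and a barrier is counted from the separated molecules, unless something else is named.

For one of the single-point levels, from B3LYP-D3(BJ)/def2-SVP to M06-2X/def2-TZVP//B3LYP-D3(BJ)/def2-SVP the barrier, counted from the separated molecules, rises by 5.2 kcal/mol; both barriers are in electronic energy in the gas phase. For the other, from B3LYP-D3(BJ)/def2-SVP to ωB97X-D/def2-TZVP//B3LYP-D3(BJ)/def2-SVP the barrier, counted from the separated molecules, rises by 5.7 kcal/mol; both barriers are in electronic energy in the gas phase.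

Now the heights themselves. Keeping the structures of the saddle point and of the minima on both sides as B3LYP-D3(BJ)/def2-SVP gave them, the barrier in electronic energy above the separated molecules in the gas phase is 0.1 kcal/mol at B3LYP-D3(BJ)/def2-SVP, 5.3 kcal/mol at M06-2X/def2-TZVP and 5.8 kcal/mol at ωB97X-D/def2-TZVP.

How high does the saddle point stand above the two partners once they lie close? The step has a barrier of 14.3 kcal/mol at B3LYP-D3(BJ)/def2-SVP in the gas phase, in electronic energy, above the complex of the two partners. Counted from the complex of the two partners the barrier in electronic energy at B3LYP-D3(BJ)/def2-SVP in the gas phase is 14.2 kcal/mol higher than counted from the separated molecules. The depth of the complex is no sharp number here: in a double-zeta basis close partners borrow each other's basis functions, and that lowers both the complex and the transition state by a few kcal/mol against the separated molecules.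

What remains is the energy between the two sides of the step, with each molecule taken on its own. The step has a -22.9 kcal/mol reaction energy at B3LYP-D3(BJ)/def2-SVP in the gas phase, in electronic energy, between the separate, relaxed molecules of the two sides. Next comes a -25.9 kcal/mol reaction energy at M06-2X/def2-TZVP//B3LYP-D3(BJ)/def2-SVP in the gas phase, in electronic energy, between the separate, relaxed molecules of the two sides. The last of the three values is a -23.7 kcal/mol reaction energy at ωB97X-D/def2-TZVP//B3LYP-D3(BJ)/def2-SVP in the gas phase, in electronic energy, between the separate, relaxed molecules of the two sides.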